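Fluorine sits on two of the atoms in play in `F[C:5](=[CH2:7])/[CH:6]=[CH:9]/COC/[CH:3]=[CH:2]/F>>F[C:5]1=[CH:6][C@@H:9]2COC[C@H:3]2[C@H:2](F)[CH2:7]1`: on C5, next to the terminal methylene carbon C7, and on C2, the outer carbon of the C2-C3 double bond. C9 and C3 each carry one methylene group of a tether, and an ether oxygen joins those two groups. As drawn, from left to right, this step is an intramolecular Diels-Alder reaction. Two bonds form, C7-C2 and C9-C3. C5-C6 rises to a double bond, while C7-C5, C6-C9 and C2-C3 each drop to a single bond. The product as drawn has a six-membered carbon ring fused to a five-membered ring that holds the oxygen.

The forecaster reasoned that neither partner carried a strong conjugating group, so the electronic match should be weak. It reasoned that the flexible tether would keep the two ends near each other and would ease the penalty of bringing them together. For the overall energy change, the forecaster expected a strong release because two pi bonds would become two sigma bonds. It also thought fluorine would be more comfortable on a saturated C2. The newly fused five-membered ring was expected to cost something against this.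

To put numbers on the step, energies are given in electronic energy at ωB97M-V/def2-TZVP//B3LYP-D3(BJ)/def2-SVP in the gas phase and a barrier is counted from the reactant at its lowest located minimum, unless something else is named. For the saddle point the calculation gives a barrier that comes to 32.5 kcal/mol in electronic energy above the reactant at its lowest located minimum at ωB97M-V/def2-TZVP//B3LYP-D3(BJ)/def2-SVP in the gas phase. As to the climb, the blind forecast of 29.0 kcal/mol for the barrier in electronic energy above the reactant at its lowest located minimum at ωB97M-V/def2-TZVP//B3LYP-D3(BJ)/def2-SVP in the gas phase proved 3.5 kcal/mol too low. Passing to zero-point energy, the calculation shows a barrier that comes to 32.8 kcal/mol in electronic energy with zero-point energy above the reactant at its lowest located minimum at ωB97M-V/def2-TZVP//B3LYP-D3(BJ)/def2-SVP in the gas phase. Enthalpy comes next, with a barrier that comes to 31.6 kcal/mol in enthalpy above the reactant at its lowest located minimum at ωB97M-V/def2-TZVP//B3LYP-D3(BJ)/def2-SVP in the gas phase. Free energy then enters with a barrier that comes to 35.8 kcal/mol in free energy (harmonic, 1 atm) above the reactant at its lowest located minimum at ωB97M-V/def2-TZVP//B3LYP-D3(BJ)/def2-SVP in the gas phase. A separate treatment of the low modes yields a barrier that comes to 34.7 kcal/mol in free energy (low modes after Grimme, 1 atm) above the reactant at its lowest located minimum at ωB97M-V/def2-TZVP//B3LYP-D3(BJ)/def2-SVP in the gas phase.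

The standard state of a free energy names the reference concentration of a dissolved species, or the reference pressure of a gas, at which that free energy is quoted. With that reference changed, the step has a barrier that comes to 35.8 kcal/mol in free energy (harmonic, 1 M) above the reactant at its lowest located minimum at ωB97M-V/def2-TZVP//B3LYP-D3(BJ)/def2-SVP in the gas phase. The low-mode treatment there gives a barrier that comes to 34.7 kcal/mol in free energy (low modes after Grimme, 1 M) above the reactant at its lowest located minimum at ωB97M-V/def2-TZVP//B3LYP-D3(BJ)/def2-SVP in the gas phase.

The step ends with a reaction energy that comes to -38.2 kcal/mol in electronic energy between the reactant and the product, each at its lowest located minimum at ωB97M-V/def2-TZVP//B3LYP-D3(BJ)/def2-SVP in the gas phase. The blind forecast of -40.0 kcal/mol for the reaction energy in electronic energy between the reactant and the product, each at its lowest located minimum at ωB97M-V/def2-TZVP//B3LYP-D3(BJ)/def2-SVP in the gas phase proved 1.8 kcal/mol too low, which counts as a hit. The path itself has a reaction energy that comes to -40.6 kcal/mol in electronic energy between the minima at the two ends of the path at ωB97M-V/def2-TZVP//B3LYP-D3(BJ)/def2-SVP in the gas phase. It also has a reaction energy that comes to -37.5 kcal/mol in electronic energy between the minima at the two ends of the path at B3LYP-D3(BJ)/def2-SVP in the gas phase.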